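The structures as drawn put two methyl groups and an aryl group on the nitrogen chain and a trifluoromethyl group on the alkyne: `C/[N:8]=[N+:2](\C)[N-:7]c1cccc(F)c1.FC(F)(F)[C:1]#[CH:5]>>C[N:8]1[N:2](C)[N:7](c2cccc(F)c2)[CH:5]=[C:1]1C(F)(F)F`. As drawn, from left to right, this step is a 1,3-dipolar cycloaddition of an azimine to an alkyne.

The azimine is a chain of three nitrogens, N8, N2 and N7. N8 bears a methyl group and is joined to N2 by a double bond. N2 stands in the middle of the chain, bears the second methyl group and carries the formal positive charge. N7 carries the formal negative charge and bears the aryl group, a phenyl ring with one fluorine meta to the ring carbon attached to N7. The alkyne has two carbons, C1 and C5, joined by a triple bond. C1 bears the trifluoromethyl group and C5 bears a hydrogen, so the alkyne is terminal.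

Two bonds form, N8-C1 and N7-C5. The chain end with the methyl group thus joins the alkyne carbon with the trifluoromethyl group, and the chain end with the aryl group joins the alkyne carbon with the hydrogen. N8-N2 drops to a single bond, and C1-C5 drops to a double bond. N2-N7 is drawn as a single bond on both sides of the arrow. The product is a five-membered ring of N8, N2, N7, C5 and C1, drawn with no formal charges, and its one double bond lies between C5 and C1. Each ring atom still bears its own group from the reactants.

Gas phase, electronic energies, barriers from the separated molecules; the geometries come from B3LYP-D3(BJ)/def2-SVP. This step's barrier reads 6.8 kcal/mol at B3LYP-D3(BJ)/def2-SVP and 11.6 kcal/mol at B3LYP-D3(BJ)/def2-TZVP, a move by +4.8 kcal/mol. Of its class 255 steps are computed alike: for them that move has a median of +5.2 kcal/mol, and eight of ten lie between +3.7 kcal/mol and +6.3 kcal/mol: this step lies inside that span. The barrier at B3LYP-D3(BJ)/def2-SVP with the class's median added came within 1.5 kcal/mol of the barrier at B3LYP-D3(BJ)/def2-TZVP in eight of ten or more of these steps: allow for as much on a next step of the class. For this step too the sum came within the allowance: 12.0 kcal/mol, 0.4 kcal/mol from its barrier at B3LYP-D3(BJ)/def2-TZVP.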